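The reaction as drawn is `C[C:6]#[N+:3][S-:8].CO/[CH:5]=[CH:2]/C=O>>CO[C@H:5]1[C:6](C)=[N:3][S:8][C@@H:2]1C=O`.

The step drawn here, read from left to right, is a 1,3-dipolar cycloaddition of a nitrile sulfide to an alkene.

What sits on the reacting atoms of the nitrile sulfide `C[C:6]#[N+:3][S-:8]`? This molecule is an open chain. C6 carries a methyl group and a triple bond to N3. N3 carries the formal positive charge and a single bond to S8. S8 ends the chain, with the formal negative charge and no further group.

And on the alkene `CO/[CH:5]=[CH:2]/C=O`? C5 and C2 are joined by a double bond, and each bears one hydrogen. C5 bears a methoxy group, attached through its oxygen. C2 bears a formyl group, attached through its carbonyl carbon. The two alkene carbons therefore carry different groups, an oxygen on one and a carbonyl carbon on the other.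

Which atom bonds to which? The two ends of the chain C6, N3, S8 bond to the two alkene carbons. C6-C5 forms, joining the carbon with the methyl group to the carbon with the methoxy group. S8-C2 forms, joining the sulfur to the carbon with the formyl group.

What becomes of the multiple bonds? C6-N3, a triple bond as drawn, drops to a double bond. C5-C2 drops to a single bond. Nitrogen and sulfur stay joined by a single bond, and the formal charges on N3 and S8 are gone.

What is new in the product `CO[C@H:5]1[C:6](C)=[N:3][S:8][C@@H:2]1C=O`? It holds a five-membered ring, closed by the two new bonds, and it has no formal charge. C5 and C2 are now stereocentres.

What shape does the transition state take? In it, the carbonyl of the formyl group is s-cis to the reacting C5-C2 double bond.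

In this class two molecules meet at the saddle point; level, geometries and harmonic frequencies: B3LYP-D3(BJ)/def2-SVP, gas phase; both barriers count from the separated molecules.

Vibrations keep half a quantum each even at absolute zero: the zero-point energy; its change on the way to the saddle point goes into the barrier.

This reaction's barrier: 5.8 kcal/mol in electronic energy, 6.8 kcal/mol with zero-point energy; the correction is +1.0 kcal/mol.

491 reactions of the class are counted: their median correction is +1.0 kcal/mol, and four of five run from +0.7 kcal/mol to +1.3 kcal/mol.

Among these reactions a correction of +1.0 kcal/mol brought the electronic barrier to the one with zero-point energy, within a margin of 0.3 kcal/mol, in at least four cases in five.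

5.8 kcal/mol plus 1.0 kcal/mol makes 6.8 kcal/mol; computed: 6.8 kcal/mol; the gap, 0.0 kcal/mol, lies inside the margin.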